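The step is drawn as `C/[N+:1]([O-:2])=[CH:5]/c1cccs1.FC(F)(F)[C:8]#[CH:7]>>C[N:1]1[O:2][CH:7]=[C:8](C(F)(F)F)[C@@H:5]1c1cccs1`. On the left stand two partners. In one, N1 carries a methyl group and a formal positive charge. It is joined to O2, which carries a formal negative charge, and by a double bond to C5. C5 in turn carries a hydrogen and a thiophene ring, bonded through the ring carbon next to the sulfur. In the other partner, C7 and C8 are joined by a triple bond; C7 carries a hydrogen and C8 the trifluoromethyl group. So the thiophene ring stands on a reacting carbon of one partner, and the trifluoromethyl group on a reacting carbon of the other.

On the right, C5 is bonded to C8 and O2 to C7. Two bonds form, C5-C8 and O2-C7. As drawn, C5-N1 drops to a single bond and C8-C7 to a double bond. The drawn product holds a ring of five atoms and carries no formal charges. O2 stays joined to N1, and C7, which keeps its hydrogen, closes the ring through O2. The thiophene ring and the trifluoromethyl group thus sit on neighbouring ring atoms, C5 and C8, and the methyl group stays on N1.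

As drawn, from left to right, this step is a 1,3-dipolar cycloaddition of a nitrone to an alkyne.

Following this step along its path takes energies and bond orders. Unless something else is named, an energy here is an electronic energy at B3LYP-D3(BJ)/def2-SVP in the gas phase and a barrier is counted from the complex of the two partners. By bond order is meant the Wiberg bond order in the IAO basis, by charge the IAO charge. The pairs to watch are C5 with C8 and O2 with C7. The point at 1% of the stretch of the path in which the bonds change has an electronic energy at B3LYP-D3(BJ)/def2-SVP in the gas phase of 7.1 kcal/mol above the complex of the two partners, with 2.72 Å for C5-C8 (bond order 0.05), 2.40 Å for O2-C7 (0.09).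

The path passes a saddle point on its way. Where does the transition state lie? The transition state is reached at 43% of the stretch of the path in which the bonds change.

How high does it stand? The calculation finds a barrier of 16.0 kcal/mol in electronic energy above the complex of the two partners at B3LYP-D3(BJ)/def2-SVP in the gas phase. Beside it stands a barrier of 17.7 kcal/mol in electronic energy above the complex of the two partners at ωB97M-V/def2-TZVP//B3LYP-D3(BJ)/def2-SVP in the gas phase.

How far have the bond changes come at the transition state? Judged by how far the bond changes have come at the transition state, 32% on average (under 40% early, over 60% late), the transition state is early; the per cent of the stretch says where it lies on the way, which is another measure. Along the path the bonds change in one stage.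

The same pairs, C5 with C8 and O2 with C7, are the ones to read on the other side of the saddle point. The point at 96% of the stretch of the path in which the bonds change has an electronic energy at B3LYP-D3(BJ)/def2-SVP in the gas phase of 24.6 kcal/mol below the complex of the two partners, with 1.62 Å for C5-C8 (bond order 0.90), 1.40 Å for O2-C7 (1.04). At 96% of that stretch the path is not yet at its end: the energy there lies 15.3 kcal/mol above the minimum at the product end of the path. The whole step comes with a reaction energy that comes to -39.9 kcal/mol in electronic energy between the minima at the two ends of the path at B3LYP-D3(BJ)/def2-SVP in the gas phase.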